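The bonds to be made and broken can be read straight off the scheme: `C[C:5](C)=[S+:7][O-:1].COC(OC)[C:3]#[C:2]C>>COC(OC)[C:3]1=[C:2](C)[C:5](C)(C)[S:7][O:1]1`. The left side holds two partners. One is `C[C:5](C)=[S+:7][O-:1]`: C5 carries two methyl groups and is joined by a double bond to S7, S7 bears a formal positive charge, and O1, joined to S7 by a single bond, bears a formal negative charge. The other is the alkyne `C[C:2]#[C:3]C(OC)OC`, with a methyl group on C2 and, on C3, a carbon that holds two methoxy groups and one hydrogen. The right side is `COC(OC)[C:3]1=[C:2](C)[C:5](C)(C)[S:7][O:1]1`, a ring of five atoms running O1, C3, C2, C5, S7 and back to O1.

Two bonds form, C5-C2 and O1-C3. C5-S7 drops to a single bond, and C2-C3 drops to a double bond. S7-O1 is a single bond as drawn on both sides. Read the new connections from each end of the alkyne: C2, the carbon with the methyl group, takes C5, and C3, the neighbour of the methoxy-bearing carbon, takes O1. C5 then has four single bonds, to its two methyl groups, to S7 and to C2. S7 ends with two single bonds and no formal charge, and O1 links S7 to C3. The two formal charges of the left side are gone on the right. Each partner brings a chain of atoms to the ring: three atoms, C5, S7 and O1, from one, and two atoms, C2 and C3, from the other. At the saddle point the reacting atoms form a ring of five atoms.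

No structure was relaxed in a solvent: each number there rests on single points at the gas-phase geometries and is set against the gas phase; energies are electronic, at B3LYP-D3(BJ)/def2-SVP, the barrier counted from the complex of the two partners; 0.5 kcal/mol or less counts as about the same. The calculation gives this step a barrier of 24.8 kcal/mol in the gas phase. In the conductor-like model acetonitrile raises the barrier by 1.2 kcal/mol and toluene raises it by 0.6 kcal/mol. In SMD acetonitrile raises the barrier by 1.5 kcal/mol and toluene raises it by 0.9 kcal/mol. The conductor-like model and SMD lie within 0.5 kcal/mol of each other in the barrier, for each solvent. Charges are IAO charges.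

The labelled atoms are C5, S7 and O1 of the first partner and C2 and C3 of the alkyne: C5-C2 and O1-C3 form, C5-S7 drops to a single bond, C2-C3 drops to a double bond, and S7-O1 is drawn single on both sides. Signs aside, the labelled atoms bear 0.43 e less charge at the transition state than at the reactant end of the path. Of every 100 steps computed alike whose labelled atoms bear over 0.10 e less charge, signs aside, at the transition state, acetonitrile in the conductor-like model lowers the barrier in 31, leaves it about the same in 36 and raises it in 33: this step is one of the 33 with the higher barrier; in SMD acetonitrile raises this step's barrier.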